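As drawn, the step is `C[C:4]1=[CH:8][CH:7]=[C:9](c2ccc(Cl)cc2)[CH2:3][S:6](=O)(=O)[CH2:10]1>>C[C:4](/[CH:8]=[CH:7]\[C:9](c1ccc(Cl)cc1)=[CH2:3])=[CH2:10].O=[S:6]=O`. The reactant is a seven-membered ring with one sulfur atom in it. S6 carries two oxygens and stands between two methylene carbons, C3 and C10. C3 is bonded to C9, which bears the para-chlorophenyl group. C10 is bonded to C4, which bears the methyl group. Two double bonds lie in the ring, C8-C4 and C9-C7, and C7-C8 is the single bond between them.

C3-S6 and C10-S6 break. C3-C9 and C4-C10 rise to a double bond, and so does C7-C8, while C8-C4 and C9-C7 drop to a single bond. As drawn, from left to right, this step is a cheletropic loss of sulfur dioxide from a 2,7-dihydrothiepine 1,1-dioxide to a hexa-1,3,5-triene whose middle double bond is cis along the chain.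

From the structures, the forecaster reasoned that all these electrons would move in one pericyclic event. It expected a single stage with no intermediate. The two ends of the ring looked unequal to the forecaster. It expected C3-S6 to lengthen first, because the growing double bond between C3 and C9 should gain conjugation into the aryl ring. The methyl group on C4 was thought to help the C10 side only weakly. The forecaster judged the overall energy change to be roughly thermoneutral to slightly exothermic, so the transition state should be central. The forecaster reasoned that full conjugation in the product and a very stable departing molecule should ease the loss of sulfur dioxide.

Unless something else is named, an energy here is an electronic energy at B3LYP-D3(BJ)/def2-SVP in the gas phase, and a barrier is counted from the minimum at the reactant end of the path. Charges are IAO charges and bond orders are Wiberg bond orders in the IAO basis. Take C3-S6 and C10-S6 as the two bonds to watch: at 2% of the stretch of the path in which the bonds change the electronic energy at B3LYP-D3(BJ)/def2-SVP in the gas phase is 6.2 kcal/mol above the minimum at the reactant end of the path, with C3-S6 at 1.84 Å (bond order 0.72), C10-S6 at 1.94 Å (0.67).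

Do the two carbon-sulfur bonds change together or one after the other? The blind forecast that C3-S6 would change before C10-S6 along the path does not hold: along the path C10-S6 changes before C3-S6. C3-S6 is half changed at 54% of the stretch of the path in which the bonds change, and C10-S6 is half changed at 36% of that stretch. On the shape of the path, the blind forecast that the path would run in one stage holds: along the path the bonds change in one stage.

Where does the transition state lie? The transition state lies at 54% of the stretch of the path in which the bonds change. At the transition state, C3-S6 is less advanced than C10-S6. The blind forecast that the transition state would be central does not hold: the two breaking bonds have made 63% of their change in bond order at the transition state, on average: by that measure (under 40% early, over 60% late) it is late; where it lies on the way, in per cent of the stretch, is another measure.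

How high is the climb to that saddle point? It comes out as a 39.7 kcal/mol barrier in electronic energy above the minimum at the reactant end of the path at ωB97M-V/def2-TZVP//B3LYP-D3(BJ)/def2-SVP in the gas phase. The path's own figure is a 23.2 kcal/mol barrier in electronic energy above the minimum at the reactant end of the path at B3LYP-D3(BJ)/def2-SVP in the gas phase. The blind forecast of 27.0 kcal/mol for the barrier in electronic energy above the minimum at the reactant end of the path at B3LYP-D3(BJ)/def2-SVP in the gas phase lies 3.8 kcal/mol over the calculated value.

Back to C3-S6 and C10-S6 on the far side of the saddle point: at 75% of the stretch of the path in which the bonds change the electronic energy at B3LYP-D3(BJ)/def2-SVP in the gas phase is 20.8 kcal/mol above the minimum at the reactant end of the path, with C3-S6 at 2.45 Å (bond order 0.19), C10-S6 at 2.75 Å (0.07). The point at 75% of that stretch is not the path's end: its energy stands 5.6 kcal/mol above the minimum at the product end of the path. The calculation gives a reaction energy of 15.2 kcal/mol in electronic energy between the minima at the two ends of the path at B3LYP-D3(BJ)/def2-SVP in the gas phase. At this level and between these minima the step is uphill, not roughly thermoneutral to slightly exothermic as the forecaster had judged. B3LYP-D3(BJ)/def2-SVP puts this step's reaction energy too low: on the same geometries ωB97M-V/def2-TZVP gives +23.7 kcal/mol.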